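Take the reactant end of the path, where every bond still stands as drawn on the left of this scheme: `C[CH:5]=[N+:7]=[N-:6].CN(C)[C:9]#[N:8]>>CN(C)[C:9]1=[N:8][N:6]=[N:7][C@H:5]1C`

The step drawn here, read from left to right, is a 1,3-dipolar cycloaddition of a diazo compound to a nitrile.

Mapping the atoms is the part I can do with a pencil. On the left, C5 carries a methyl group and one hydrogen and is joined to N7, and N7 is joined to the terminal N6. The formal plus charge sits on N7 and the formal minus charge on N6. The partner has a dimethylamino group on C9, and C9 is triply bonded to N8.

On the right stands a ring of five atoms, running C5, C9, N8, N6, N7 and back to C5. The methyl group stays on C5 and the dimethylamino group stays on C9, so neither is part of the bonds that are redrawn. The formal charges are gone. Two bonds form: C5-C9 and N6-N8. C5-N7 drops to a single bond. C9-N8 is drawn triple on the left and double on the right, and N7-N6 is drawn double on both sides.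

That drawing tells me which atoms end up joined. It leaves open what the job costs in energy and where along the path the top of the climb stands, and those are the things I want from the calculation.

For what comes next, energies are given in electronic energy at B3LYP-D3(BJ)/def2-SVP in the gas phase, unless something else is named, and a barrier is counted from the complex of the two partners. The bond orders are of Wiberg's kind, in the IAO basis and the charges are IAO charges.

The two gaps to watch are C5-C9 and N6-N8. 25% into the stretch of the path in which the bonds change, the electronic energy at B3LYP-D3(BJ)/def2-SVP in the gas phase stands at 24.6 kcal/mol above the complex of the two partners; C5-C9 is 2.31 Å long (bond order 0.21), N6-N8 is 2.40 Å long (0.14).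

Where does the transition state lie? The transition state lies at 37% of the stretch of the path in which the bonds change.

How high is the climb to that point? The calculation gives a barrier in electronic energy above the complex of the two partners at B3LYP-D3(BJ)/def2-SVP in the gas phase that comes to 26.3 kcal/mol. Beside it stands a barrier in electronic energy above the complex of the two partners at ωB97M-V/def2-TZVP//B3LYP-D3(BJ)/def2-SVP in the gas phase that comes to 27.1 kcal/mol.

How far has the change in bond order gone at the transition state? The two forming bonds have made 30% of their change in bond order at the transition state, on average: by that measure (under 40% early, over 60% late) it is early; where it lies on the way, in per cent of the stretch, is another measure. Along the path the bonds change in one stage.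

Look once more at C5-C9 and N6-N8, now beyond the transition state. 76% into the stretch of the path in which the bonds change, the electronic energy at B3LYP-D3(BJ)/def2-SVP in the gas phase stands at 4.8 kcal/mol above the complex of the two partners; C5-C9 is 1.62 Å long (bond order 0.89), N6-N8 is 1.88 Å long (0.73).

At 76% of that stretch the path is not yet at its end: the energy there lies 22.1 kcal/mol above the minimum at the product end of the path. The step comes out with a reaction energy of -17.3 kcal/mol in electronic energy between the minima at the two ends of the path at B3LYP-D3(BJ)/def2-SVP in the gas phase.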